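`[H]/N=[C:1](/C)[N:4](N)[C:8](N)=[CH2:3]`

What happens in the ring of four atoms C1, N4, C8 and C3 at the saddle point of the step `[H]/N=[C:1](/C)[N:4](N)[C:8](N)=[CH2:3]>>[H]/N=[C:1](/C)[CH2:3]/[C:8](N)=[N:4]/N`, and how high is its barrier? A carbon-carbon bond forms, a carbon-nitrogen bond breaks, a carbon-nitrogen single bond becomes a double bond and a carbon-carbon double bond becomes a single bond: this step and the other members of its class, steps that start from one molecule, taken from two public data sets and computed anew, share this pattern of bonds. The class takes in which changing bonds share an atom and leaves out all else in a structure; in size the members go up to 10 non-hydrogen atoms. The reactant is a single open-chain molecule whose reacting atoms are linked in the order C3, C8, N4, C1. C3 is a terminal methylene carbon, with two hydrogens and a double bond to C8. C8 carries an amino group beside its bonds to C3 and N4. N4 is a tertiary nitrogen, bonded to C8 and C1 and carrying an amino group of its own, which gives the molecule a nitrogen-nitrogen single bond. C1 carries a methyl group and a double bond to an imine nitrogen with one hydrogen. C1 and C3 stand three bonds apart in this chain and share no bond. In the step, C1 exchanges its partner: C1-N4 breaks and C3-C1 forms. C8-N4 rises to a double bond, and C3-C8 drops to a single bond. The product is again an open chain, with C3 as a methylene link between C1 and C8. C1 now bears the methyl group, the imine nitrogen and C3; C8 bears the amino group, C3 and N4; N4 bears its amino group and the double bond to C8. The two barriers told here count from the minimum at the reactant end of the path; in this class one molecule passes through the saddle point; all at B3LYP-D3(BJ)/def2-SVP, geometries and harmonic frequencies too, as an ideal gas at 298.15 K and 1 atm. A Gibbs free energy of activation adds to the electronic barrier the changes in zero-point energy, thermal enthalpy and, times minus the temperature, entropy. In free energy the barrier of this step reads 43.4 kcal/mol, in electronic energy 45.2 kcal/mol: they differ by the correction, -1.8 kcal/mol. 194 steps counted for the class: a median correction of -1.7 kcal/mol, four in five between -3.4 kcal/mol and -0.6 kcal/mol; this step's correction lies inside that range. With 1.7 kcal/mol taken off, the electronic barrier met the barrier in free energy within 1.7 kcal/mol in at least four of five counted steps; the same serves for a further step of the class. For this step the median correction gives 43.5 kcal/mol, the computed barrier 43.4 kcal/mol: a gap of 0.1 kcal/mol, inside the margin.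

How often such an estimate holds was counted on some computed cases of the class; for further cases it may hold less often.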